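The bonds to be made in `O=[C:7]=[C:1](Cl)Cl.CCC[C:4]#[C:8]C>>CCC[C:4]1=[C:8](C)[C:1](Cl)(Cl)[C:7]1=O` are C1-C8 and C7-C4. None is broken outright: C1-C7 drops to a single bond, and C4-C8, triple on the left of the arrow, is double on the right.

As drawn, from left to right, this step is a [2+2] cycloaddition of a ketene with an alkyne to a cyclobutenone.

What are the two molecules? One is the ketene `O=[C:7]=[C:1](Cl)Cl`. Its C7 carries the oxygen atom through a double bond and is doubly bonded to C1, and C1 bears two chlorine atoms. The other is the alkyne `C[C:8]#[C:4]CCC`, with its triple bond between two substituted carbons: C4 bears a propyl chain and C8 a methyl group.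

Which end meets which? The dichlorinated carbon C1 is joined to the methyl-bearing C8, and the oxygen-bearing C7 is joined to the propyl-bearing C4.

What is new in the product `CCC[C:4]1=[C:8](C)[C:1](Cl)(Cl)[C:7]1=O`? A four-membered carbon ring closes through C1, C7, C4 and C8. It holds a ketone at C7 and a saturated carbon with two chlorine atoms at C1, and the ring double bond joins the two carbons that came from the alkyne.

Geometries from B3LYP-D3(BJ)/def2-SVP; on them electronic energies in the gas phase, barriers from the separated molecules.

From M06-2X/def2-TZVP to ωB97M-V/def2-TZVP this step's barrier goes from 12.5 kcal/mol to 11.9 kcal/mol: by -0.6 kcal/mol. In its class 102 steps are computed alike, median move -0.8 kcal/mol; the middle eight tenths reach from -1.5 kcal/mol to 0.0 kcal/mol: this step lies inside that span. For a next step of this class computed alike, add the class's median to its barrier at M06-2X/def2-TZVP and allow 0.8 kcal/mol either way for the barrier at ωB97M-V/def2-TZVP: for eight of ten or more of the counted steps the allowance was enough. Left as it stands, this step's 12.5 kcal/mol at M06-2X/def2-TZVP lies 0.6 kcal/mol from its barrier at ωB97M-V/def2-TZVP; once the median is added the distance is 0.2 kcal/mol (the sum: 11.7 kcal/mol): within the allowance. This step does not belong to the 102 steps counted.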